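`C[C:7]1=[N+:4]([O-:3])CCC1.C[C:2]([N+](=O)[O-])=[CH2:5]>>C[C@@:7]12CCC[N:4]1[O:3][CH2:5][C@:2]2(C)[N+](=O)[O-]`

`C[C:7]1=[N+:4]([O-:3])CCC1.C[C:2](C=O)=[CH2:5]>>C[C@:7]12CCC[N:4]1[O:3][CH2:5][C@@:2]2(C)C=O`

The pair shown is made of two reactions of a single class: each time, from left to right as drawn, a 1,3-dipolar cycloaddition of a nitrone to an alkene.

Common to the nitro member and the formyl member is the nitrone on the left-hand side: a five-membered ring in which C7, bearing a methyl group, is double-bonded to N4, with the positive formal charge on N4 and the negative one on its oxygen, O3. The second molecule on the left is in each case an alkene with a methylene end, C5, double-bonded to C2, and C2 also bears a methyl group. On the right-hand side of each reaction stands one bicyclic molecule, made of two five-membered rings that share C7 and N4. The right-hand side has two bonds that the left-hand side lacks: C7-C2 forms, and O3-C5 forms. These close the new ring of C7, C2, C5, O3 and N4. C7-N4 drops to a single bond, and C2-C5 drops to a single bond. The formal charges on N4 and O3 are gone. The one group changed between the members stands on C2: a nitro group in the nitro member, a formyl group in the formyl member. On both sides of each reaction it is attached directly to C2, an atom whose bonds change.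

The structures of reactants and products were optimised once, at B3LYP-D3(BJ)/def2-SVP, and both levels use them; two reaction energies within 1.0 kcal/mol of each other are too close to call; otherwise the more negative one is named as the lower; gas phase and electronic energy are common to the four reaction energies; right-hand side less left-hand side, taken between the separate, relaxed molecules of the two sides: that is either member's reaction energy.

At B3LYP-D3(BJ)/def2-SVP the reaction energy of the nitro member is -22.0 kcal/mol and that of the formyl member -16.0 kcal/mol: the nitro member is lower in reaction energy by 6.0 kcal/mol.

Taken at ωB97M-V/def2-TZVP, the reaction energy is -27.5 kcal/mol in the nitro member's case and -22.3 kcal/mol in the formyl member's; the two differ by 5.2 kcal/mol, with the nitro member the lower.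

The difference, the formyl member's reaction energy less the nitro member's, is itself a reaction energy: that of a formal exchange, the formyl member's reaction run forwards and the nitro member's run backwards.

From B3LYP-D3(BJ)/def2-SVP to ωB97M-V/def2-TZVP, -5.5 kcal/mol is the shift of the nitro member's reaction energy and -6.3 kcal/mol that of the formyl member's; the difference between the two changes by 0.8 kcal/mol, from +6.0 kcal/mol to +5.2 kcal/mol.

For 534 counted pairs from 643 reactions of the class, a pair's difference changes by a median of 0.8 kcal/mol, against 3.7 kcal/mol for a reaction energy alone, both as sizes; in eight pairs out of ten the change is 1.6 kcal/mol or less; ranking is possible at B3LYP-D3(BJ)/def2-SVP for 385 pairs: at ωB97M-V/def2-TZVP the ranking comes out the same in 341, opposite in 1, too close to call in 43; the pairs counted for the class include this pair.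

Looking ahead to the next pair of this class, the difference at B3LYP-D3(BJ)/def2-SVP is kept as the estimate at ωB97M-V/def2-TZVP, with 1.6 kcal/mol either way covering eight cases out of ten; the lower member stays the lower in 341 of 385 pairs that can be ranked; single reaction energies are shifted at least twice as much, 3.7 kcal/mol against 0.8 kcal/mol in the median; what is measured is the change of level, not the error of either level.

Held against that rule, this pair's difference changes by 0.8 kcal/mol, within the rule's 1.6 kcal/mol; and the nitro member keeps the lower reaction energy from B3LYP-D3(BJ)/def2-SVP to ωB97M-V/def2-TZVP.

How often such an estimate holds was counted on some computed cases of the class; for further cases it may hold less often.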